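Two bonds have to be made in `FC(F)(F)[C:5]#[N+:3][O-:1].N#CC/[N:2]=[CH:6]/c1ccccc1>>N#CC[N:2]1[C:5](C(F)(F)F)=[N:3][O:1][C@@H:6]1c1ccccc1`: the new bonds C5-N2 and O1-C6, and no bond is drawn as breaking. Read along the drawing. In the nitrile oxide, C5 carries the trifluoromethyl group and is tied to N3 by a triple bond, and N3 carries O1. In the imine, N2 holds the cyanomethyl group and C6 holds the phenyl ring. In the product N2-C6 drops to a single bond, and C5-N3 is drawn as a double bond. The ring of the product has five atoms, running N2, C5, N3, O1, C6.

The step drawn here, read from left to right, is a 1,3-dipolar cycloaddition of a nitrile oxide to an imine.

Anyone planning this wants one number for the climb, yet a calculation offers several for the same saddle point. How high is it? From which starting point is it counted? How far does it move when the geometries stay fixed and the method changes? And where does the step end?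

Begin with the convention: what follows is electronic energy at ωB97M-V/def2-TZVP on geometries from B3LYP-D3(BJ)/def2-SVP in the gas phase wherever nothing else is named, with each barrier counted from the separated molecules. For this nitrile oxide and this imine, the calculation arrives at a barrier in electronic energy above the separated molecules at ωB97M-V/def2-TZVP//B3LYP-D3(BJ)/def2-SVP in the gas phase that comes to 10.7 kcal/mol.

Now the starting point. The two partners also form a complex, and that complex is a zero of its own. Start the count there and the same saddle point carries a barrier in electronic energy above the complex of the two partners at ωB97M-V/def2-TZVP//B3LYP-D3(BJ)/def2-SVP in the gas phase that comes to 15.9 kcal/mol. The two zeros can also be compared at the level of the geometries: counted from the complex of the two partners the barrier in electronic energy at B3LYP-D3(BJ)/def2-SVP in the gas phase is 8.5 kcal/mol higher than counted from the separated molecules. The depth of the complex is no sharp number here: in a double-zeta basis close partners borrow each other's basis functions, and that lowers both the complex and the transition state by a few kcal/mol against the separated molecules.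

Now keep the saddle point and the minima as they are and change the level alone. The barrier in electronic energy above the separated molecules in the gas phase, always with the saddle point and the minima on both sides as optimised at B3LYP-D3(BJ)/def2-SVP, comes to 4.3 kcal/mol at B3LYP-D3(BJ)/def2-SVP, 12.0 kcal/mol at B3LYP/6-31G(d), 12.9 kcal/mol at M06-2X/def2-TZVP and 10.7 kcal/mol at ωB97M-V/def2-TZVP. Two of these levels can be set directly against the number from the geometries. Set against B3LYP-D3(BJ)/def2-SVP, B3LYP/6-31G(d)//B3LYP-D3(BJ)/def2-SVP raises the barrier, counted from the separated molecules, by 7.7 kcal/mol, both in electronic energy in the gas phase. Likewise, set against B3LYP-D3(BJ)/def2-SVP, M06-2X/def2-TZVP//B3LYP-D3(BJ)/def2-SVP raises the barrier, counted from the separated molecules, by 8.6 kcal/mol, both in electronic energy in the gas phase.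

That leaves the last question, where the step leads. The step comes with a reaction energy in electronic energy between the minima at the two ends of the path at B3LYP-D3(BJ)/def2-SVP in the gas phase that comes to -30.8 kcal/mol. It also comes with a reaction energy in electronic energy between the minima at the two ends of the path at ωB97M-V/def2-TZVP//B3LYP-D3(BJ)/def2-SVP in the gas phase that comes to -39.9 kcal/mol.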